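`FC(F)(F)c1ccc(/[CH:2]=[CH:5]/[CH2:8][S:1][C:7]#[N:9])cc1`

A: The ring to look at holds six atoms at the saddle point, S1, C7, N9, C2, C5 and C8, in the step `FC(F)(F)c1ccc(/[CH:2]=[CH:5]/[CH2:8][S:1][C:7]#[N:9])cc1>>FC(F)(F)c1ccc([C@H:2]([N:9]=[C:7]=[S:1])[CH:5]=[CH2:8])cc1`.

B: What does the drawing ask of those atoms?

A: On the left, C8 carries the sulfur, and the cyano group hangs on that sulfur through C7. C2 and C5 are joined by a double bond, and C2 bears the ring with the trifluoromethyl group. On the right, the nitrogen sits on C2. So N9-C2 forms and S1-C8 breaks. C5-C2 drops to a single bond, C7-N9 drops to a double bond, C8-C5 rises to a double bond, and C7-S1 rises to a double bond.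

A: As drawn, from left to right, this step is a [3,3]-sigmatropic rearrangement of an allylic cyanate or thiocyanate to an isocyanate or isothiocyanate.

B: Where was the saddle point found?

A: The saddle point and the minima on both sides were optimised at B3LYP-D3(BJ)/def2-SVP, in gas phase. Every other level is a single point on those geometries.

B: Two questions stay open. How high is the barrier, and what does each other level do to it?

A: Unless something else is named, barriers are counted from the reactant at its lowest located minimum and given in electronic energy, in the gas phase, at B3LYP-D3(BJ)/def2-SVP.

B: Take the levels by name, one functional after another, one basis set after another. What does the first name give on its other basis set?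

A: With B3LYP-D3(BJ)/def2-SVP as the reference, B3LYP/6-31G(d)//B3LYP-D3(BJ)/def2-SVP gives a barrier, counted from the reactant at its lowest located minimum, that is 1.5 kcal/mol higher, in electronic energy in the gas phase (this shift includes the effect of dropping the dispersion correction).

B: And the second name, with its two basis sets?

A: With B3LYP-D3(BJ)/def2-SVP as the reference, M06-2X/6-311+G(d,p)//B3LYP-D3(BJ)/def2-SVP gives a barrier, counted from the reactant at its lowest located minimum, that is 7.2 kcal/mol higher, in electronic energy in the gas phase. Turning to its other basis set, with B3LYP-D3(BJ)/def2-SVP as the reference, M06-2X/def2-TZVP//B3LYP-D3(BJ)/def2-SVP gives a barrier, counted from the reactant at its lowest located minimum, that is 8.2 kcal/mol higher, in electronic energy in the gas phase.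

B: The third name has two basis sets as well. What do they give?

A: With B3LYP-D3(BJ)/def2-SVP as the reference, ωB97X-D/6-311+G(d,p)//B3LYP-D3(BJ)/def2-SVP gives a barrier, counted from the reactant at its lowest located minimum, that is 7.1 kcal/mol higher, in electronic energy in the gas phase. Turning again to the other basis set, with B3LYP-D3(BJ)/def2-SVP as the reference, ωB97X-D/def2-TZVP//B3LYP-D3(BJ)/def2-SVP gives a barrier, counted from the reactant at its lowest located minimum, that is 8.5 kcal/mol higher, in electronic energy in the gas phase.

B: Those are differences. What are the barriers themselves?

A: On the geometries optimised at B3LYP-D3(BJ)/def2-SVP, the saddle point's and those of the minima on both sides, the barrier in electronic energy above the reactant at its lowest located minimum in the gas phase comes to 18.4 kcal/mol at B3LYP-D3(BJ)/def2-SVP, 19.9 kcal/mol at B3LYP/6-31G(d), 25.6 kcal/mol at M06-2X/6-311+G(d,p), 26.6 kcal/mol at M06-2X/def2-TZVP, 25.5 kcal/mol at ωB97X-D/6-311+G(d,p) and 26.9 kcal/mol at ωB97X-D/def2-TZVP.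

B: Now the reaction energies, in the same order of levels. What lies between the reactant and the product?

A: The calculation gives a -6.4 kcal/mol reaction energy between the reactant and the product, each at its lowest located minimum, in electronic energy at B3LYP-D3(BJ)/def2-SVP in the gas phase. Next stands a -2.9 kcal/mol reaction energy between the reactant and the product, each at its lowest located minimum, in electronic energy at B3LYP/6-31G(d)//B3LYP-D3(BJ)/def2-SVP in the gas phase.

B: And the second name?

A: One basis set carries a -2.3 kcal/mol reaction energy between the reactant and the product, each at its lowest located minimum, in electronic energy at M06-2X/6-311+G(d,p)//B3LYP-D3(BJ)/def2-SVP in the gas phase. The other carries a -1.4 kcal/mol reaction energy between the reactant and the product, each at its lowest located minimum, in electronic energy at M06-2X/def2-TZVP//B3LYP-D3(BJ)/def2-SVP in the gas phase.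

B: And the third?

A: Here the pair begins with a -3.7 kcal/mol reaction energy between the reactant and the product, each at its lowest located minimum, in electronic energy at ωB97X-D/6-311+G(d,p)//B3LYP-D3(BJ)/def2-SVP in the gas phase. It closes with a -2.4 kcal/mol reaction energy between the reactant and the product, each at its lowest located minimum, in electronic energy at ωB97X-D/def2-TZVP//B3LYP-D3(BJ)/def2-SVP in the gas phase.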